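The question is which bonds between the labelled atoms are lost and which change in the step `c1cncc([C:6]2=[CH:4][C@H:8]3O[C@@H:1]2[CH:5]=[CH:2]3)c1>>[CH:2]#[CH:5].c1cncc(-[c:6]2[cH:1]o[cH:8][cH:4]2)c1`, and what sits at the atoms that react.

In `c1cncc([C:6]2=[CH:4][C@H:8]3O[C@@H:1]2[CH:5]=[CH:2]3)c1` a pyridyl group sits on C6, attached through the ring carbon that is separated from the ring nitrogen by one carbon, and C6 stands next to the bridgehead C1. C4, the other carbon of that double bond, carries one hydrogen and stands next to the bridgehead C8. C1 and C8 each carry one hydrogen and share the bridging oxygen. C2 and C5, the carbons of the second double bond, carry one hydrogen each and no further group.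

As drawn, from left to right, this step is a retro-Diels-Alder loss of an alkyne from a 7-oxanorbornadiene to a furan.

The product side holds two molecules: the alkyne `[CH:2]#[CH:5]`, which is ethyne, built from C2 and C5 with their hydrogens, and the furan `c1cncc(-[c:6]2[cH:4][cH:8]o[cH:1]2)c1`, built from all the remaining atoms. Two bonds break, C1-C5 and C8-C2, and these are the single bonds that tie the two-carbon bridge to the bridgeheads. No pair of atoms that stood apart in the reactant is bonded on the product side. C2-C5 rises to a triple bond. In the ring that stays, C1-C6 rises to a double bond, C4-C8 rises to a double bond, and C6-C4 drops to a single bond. On the furan, C6 and C4 are the two ring carbons that are not bonded to oxygen; the pyridyl group stands on C6, and C4 carries hydrogen.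

Throughout this class one molecule becomes two; each reaction energy is the difference between the separate, relaxed molecules of the two sides: what the product side has, less what the reactant side has; geometries, harmonic frequencies and energies are all computed at B3LYP-D3(BJ)/def2-SVP in the gas phase.

This step's reaction energy is 15.2 kcal/mol in electronic energy and 11.0 kcal/mol with zero-point energy: a correction of -4.2 kcal/mol.

The correction is a change in zero-point energy, the energy that every vibration keeps even at absolute zero: one molecule ends as two, so some vibrations have turned into free motion, and the product side holds less zero-point energy.

Whatever the class, over 8,144 computed steps in which one molecule becomes two, the largest with 24 non-hydrogen atoms, the median correction is -3.8 kcal/mol, four in five from -5.0 kcal/mol to -2.4 kcal/mol; without a class to go by, the estimate is the electronic reaction energy less 3.8 kcal/mol, give or take 1.4 kcal/mol.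

Among 242 counted steps of this class the median correction is -3.8 kcal/mol; -4.4 kcal/mol to -3.0 kcal/mol holds four in five; this step's own correction lies inside that range.

For a further step of the class: take 3.8 kcal/mol off its electronic reaction energy to obtain the one with zero-point energy; margin 0.8 kcal/mol (how far that range reaches from its median); what the margin covers is the correction's spread, not the error of a reaction energy.

On this step the coarser rule gives 11.4 kcal/mol against 11.0 kcal/mol computed: 0.4 kcal/mol apart, inside the coarser rule's margin of 1.4 kcal/mol.

Worked with the class's median, 15.2 kcal/mol less 3.8 kcal/mol comes to 11.4 kcal/mol, 0.4 kcal/mol from the computed 11.0 kcal/mol, inside the class's margin of 0.8 kcal/mol; the two estimates are equally close.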